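Put this step on the board and read it with me: `COC(=O)C[C@@H]1[C@@H](C)[C@@H:8]2[N:6]=[N:2][C@@:4]1(C(N)=O)[N:9]=[N:1]2>>COC(=O)C[C@@H]1[C@@H](C)[CH:8]=[N:6][N:2]=[C:4]1C(N)=O.[N:1]#[N:9]`.

What did the forecaster notice on seeing these structures? The forecaster thought that the two bridgeheads would behave differently. Look at them yourself. C4 is bonded to the amide group, to the ring carbon with the ester side chain, to N2 and to N9, and it has no hydrogen. C8 is bonded to a hydrogen, to the ring carbon with the methyl group, to N1 and to N6.

The step drawn here, read from left to right, is a retro-Diels-Alder loss of dinitrogen from the bridged adduct of an azine and an alkene or allene.

You can read off the drawing what must change. C4-N9 and N1-C8 break. C4-N2 and C8-N6 each rise to a double bond, N6-N2 drops to a single bond, and N9-N1 becomes the triple bond of dinitrogen.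

Which bond should stretch further? The forecaster reasoned that C4 could spread developing electron deficiency or radical character into the amide carbonyl, but it was mistaken about electron deficiency: that carbonyl is a π acceptor and, of the two, stabilises only radical character. It concluded that C4-N9 should be stretched further than N1-C8 at the saddle point.

And where should the saddle point lie? The forecaster expected a large driving force from the release of dinitrogen and the new conjugation in the ring. It reasoned that so strong a pull should bring the saddle point early, with the breaking bonds stretched only in part.

How high should the barrier be? The forecaster judged the carbon-nitrogen bonds at the bridgeheads to be weak. It expected that weakness and the pull of dinitrogen formation to keep the barrier low. The forecaster guessed one distance for each breaking bond, and it guessed one figure for the barrier.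

Now let us open the calculation. Start with the saddle point you are hunting: the optimised structure has a single imaginary frequency of 488i cm-1, and the path has a single stage.

Take the amide side of the molecule next. The bond runs from a C4-N9 distance of 1.51 Å at the reactant end of the path to a C4-N9 distance of 1.85 Å at the transition state. The forecast of 2.15 Å for C4-N9 came out 0.30 Å too long.

What about the other bridgehead? Here the bond runs from an N1-C8 distance of 1.49 Å at the reactant end of the path to an N1-C8 distance of 1.73 Å at the transition state. The forecast of 2.05 Å for N1-C8 came out 0.32 Å too long.

Set side by side, C4-N9 at the transition state, 1.85 Å, is longer than N1-C8, 1.73 Å. How does the imaginary mode divide the work? Of the stretching of the two breaking bonds in the imaginary mode, C4-N9 makes up 48%, and of the stretching of the two breaking bonds in the imaginary mode, N1-C8 makes up 52%.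

Next, the bonding itself: the bond orders are of Wiberg's kind, in the IAO basis and the charges are IAO charges, at B3LYP-D3(BJ)/def2-SVP. At the saddle point you find a bond order of 0.54 for C4-N9 at the transition state and a bond order of 0.63 for N1-C8. Around the remaining bridge come a bond order of 1.26 for C4-N2, a bond order of 1.23 for C8-N6 and a bond order of 1.56 for N6-N2. The departing pair of nitrogens carries a bond order of 2.33 for N9-N1. The saddle point also has a synchronicity of 0.90 at the transition state.

How far have the breaking bonds travelled? C4-N9 has covered 42% of the way to its product bond order at the transition state, and N1-C8 has covered 34% of the way to its product bond order. The two breaking bonds have made 38% of their change in bond order on average. The blind forecast that the transition state would be early holds: the saddle point is early.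

That leaves the energy, so let us fix the terms: here the level is ωB97M-V/def2-TZVP//B3LYP-D3(BJ)/def2-SVP in the gas phase, energies are told in electronic energy and a barrier is measured from the reactant at its lowest located minimum, save where something else is named. For the step as a whole, the calculation has a reaction energy of -39.9 kcal/mol in electronic energy between the separate, relaxed molecules of the two sides at ωB97M-V/def2-TZVP//B3LYP-D3(BJ)/def2-SVP in the gas phase.

And the climb to the saddle point? The calculation gives an 8.8 kcal/mol barrier in electronic energy above the reactant at its lowest located minimum at ωB97M-V/def2-TZVP//B3LYP-D3(BJ)/def2-SVP in the gas phase. The blind forecast of 14.0 kcal/mol for the barrier in electronic energy above the reactant at its lowest located minimum at ωB97M-V/def2-TZVP//B3LYP-D3(BJ)/def2-SVP in the gas phase came out 5.2 kcal/mol too high.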